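`[CH2:7]=[S+:9][O-:8].CC[C:1]#[C:3]C(=O)OC`

The bonds to make are C7-C3 and O8-C1, and the reaction as drawn is `[CH2:7]=[S+:9][O-:8].CC[C:1]#[C:3]C(=O)OC>>CC[C:1]1=[C:3](C(=O)OC)[CH2:7][S:9][O:8]1`. Nothing has to break outright: the sulfur stays on both C7 and O8, and C1 stays on C3. C7-S9 drops to a single bond, and C3-C1 is drawn triple on the left and double on the right. The step drawn here, read from left to right, is a 1,3-dipolar cycloaddition of a sulfine (a thiocarbonyl oxide) to an alkyne.

Take the partners one at a time. In `[CH2:7]=[S+:9][O-:8]` the methylene carbon C7 is double-bonded to S9, and S9 carries O8, with a formal plus charge on S9 and a formal minus charge on O8. In `CC[C:1]#[C:3]C(=O)OC` the triple bond joins C1, which carries the ethyl group, to C3, which carries the methyl ester group. Read the new bonds against those groups: the methylene carbon goes onto the ester-bearing carbon, and the oxygen goes onto the ethyl-bearing carbon. Walking round the ring in `CC[C:1]1=[C:3](C(=O)OC)[CH2:7][S:9][O:8]1` gives C1, C3, C7, S9, O8 and back to C1, so the ring has five atoms. The sulfur sits in that ring between C7 and O8, with no formal charge left on it or on O8, and the ester and ethyl groups stay on the ring double bond.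

Three things stay open from the drawing alone: the place of the transition state on the path, its height, and the way the bond changes are spread along the path. The level is B3LYP-D3(BJ)/def2-SVP in the gas phase and the energies are given in electronic energy, unless something else is named; a barrier is counted from the complex of the two partners. By bond order is meant the Wiberg bond order in the IAO basis, by charge the IAO charge.

Where does the transition state lie? The transition state lies at 29% of the stretch of the path in which the bonds change. At that saddle point, look at the pair C7-C3 and O8-C1. 29% into the stretch of the path in which the bonds change, the electronic energy at B3LYP-D3(BJ)/def2-SVP in the gas phase stands at 16.1 kcal/mol above the complex of the two partners; C7-C3 is 2.23 Å long (bond order 0.32), O8-C1 is 2.17 Å long (0.28). Judged by how far the bond changes have come, the transition state is early.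

How high is the climb? The calculation has a barrier in electronic energy above the complex of the two partners at B3LYP-D3(BJ)/def2-SVP in the gas phase that comes to 16.1 kcal/mol. Beside it stands a barrier in electronic energy above the complex of the two partners at ωB97M-V/def2-TZVP//B3LYP-D3(BJ)/def2-SVP in the gas phase that comes to 23.0 kcal/mol.

Do the bonds change in one go or one after the other? Along the path the bonds change in one stage. On the two new bonds, C7-C3 reaches half of its change at 37% of the stretch of the path in which the bonds change, and O8-C1 reaches half of its change at 46% of that stretch.

Then read C7-C3 and O8-C1 once again. 100% into the stretch of the path in which the bonds change, the electronic energy at B3LYP-D3(BJ)/def2-SVP in the gas phase stands at 47.7 kcal/mol below the complex of the two partners; C7-C3 is 1.53 Å long (bond order 0.98), O8-C1 is 1.38 Å long (1.05). The point at 100% of that stretch is not the path's end: its energy stands 19.5 kcal/mol above the minimum at the product end of the path. The calculation gives a reaction energy of -67.2 kcal/mol in electronic energy between the minima at the two ends of the path at B3LYP-D3(BJ)/def2-SVP in the gas phase. The def2-SVP basis is too small for the bonds of oxidised sulfur. On the same geometries the more reliable ωB97M-V/def2-TZVP gives this step a reaction energy of -56.1 kcal/mol.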